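What comes to mind at first sight of `C[CH:2]=[N+:9]=[N-:4].C[C:5](Oc1ccccc1)=[CH2:6]>>C[C@H:2]1[N:9]=[N:4][C@@:5](C)(Oc2ccccc2)[CH2:6]1`? The forecaster thought, mistakenly, of a nucleophilic carbon end meeting the electron-poor end of a polarized alkene; the end that this carbon meets here is the electron-rich one.

As drawn, from left to right, this step is a 1,3-dipolar cycloaddition of a diazo compound to an alkene. Partner A is `C[CH:2]=[N+:9]=[N-:4]`, which bears C2, N4 and N9, and partner B is `[CH2:6]=[C:5](C)Oc1ccccc1`, which bears C5 and C6. Read off the drawing, C2 joins C6 and N4 joins C5. The atoms C2, N9, N4, C5 and C6 make up the five-membered ring of the product. C5 carries a methyl group and the phenoxy group, while C6 is a methylene end.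

How should the two new bonds compare at the transition state? The forecaster reasoned that the phenoxy group would donate into the double bond. It reasoned, mistakenly, that C6 would then carry the larger coefficient of the alkene's acceptor orbital; such donation gives C6 the larger coefficient of the donor orbital instead. The forecaster judged that C5 would be the more substituted terminus and mistook it for the more electron-rich one, which in this alkene is C6. It concluded that the two new bonds would form quite unequally. The forecaster expected C2-C6 to be well advanced at the transition state and N4-C5 to be stretched out.

How high should the climb be? The forecaster argued that a nucleophilic diazo carbon would find this alkene a poor partner. It thought that the interaction would be weaker than with an electron-poor alkene. It also expected the entropy lost in a bimolecular step to add to the free-energy barrier. The forecaster inferred its figure for the barrier from these points.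

What should the transition state look like? The forecaster reasoned that bond formation would still be partial and uneven there. It expected the energy release of ring closure to lie still ahead. It concluded that the transition state would be central.

Now to the calculation. The path has a single stage. The bond to examine next is C2-C6, the new link between C2 and the methylene end. The product carries a C2-C6 distance of 1.54 Å at the product end of the path. The optimised transition state has a C2-C6 distance of 2.22 Å at the transition state. The forecast of 2.15 Å for C2-C6 came out 0.07 Å too short, which counts as a hit.

The new bond at the oxygen-bearing carbon is the other one to examine. Here the product carries an N4-C5 distance of 1.51 Å at the product end of the path. The computed transition state shows an N4-C5 distance of 2.31 Å at the transition state. The forecast of 2.65 Å for N4-C5 came out 0.34 Å too long.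

How far has the bonding changed at that point? The charges are IAO charges and the bond orders are of Wiberg's kind, in the IAO basis, at B3LYP-D3(BJ)/def2-SVP. The calculation assigns a bond order of 0.35 for C2-C6 at the transition state and a bond order of 0.26 for N4-C5. Elsewhere among the reacting atoms it has a bond order of 1.28 for C2-N9, a bond order of 1.56 for C6-C5 and a bond order of 2.27 for N9-N4. C2-C6 has covered 36% of the way to its product bond order, and N4-C5 has covered 28% of the way to its product bond order. The two forming bonds have made 32% of their change in bond order on average. The blind forecast that the transition state would be central does not hold: this is an early transition state.

What do the two carbons of the new carbon-carbon link carry? The calculation has C2 with a charge of -0.23 e at the reactant end of the path, and then C2 with a charge of -0.11 e at the transition state. For the methylene end it has C6 with a charge of -0.35 e at the reactant end of the path, and then C6 with a charge of -0.33 e at the transition state.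

Now the energies. The setting, unless another is named: free energy (harmonic, 1 M), ωB97M-V/def2-TZVP//B3LYP-D3(BJ)/def2-SVP, the gas phase, with a barrier measured from the separated molecules. For the step as a whole, the calculation arrives at a reaction energy that comes to -23.7 kcal/mol between the separate, relaxed molecules of the two sides, in free energy (harmonic, 1 M) at ωB97M-V/def2-TZVP//B3LYP-D3(BJ)/def2-SVP in the gas phase.

What does it cost to bring the two molecules into their transition-state shapes? The electronic distortion energy of partner B at B3LYP-D3(BJ)/def2-SVP in the gas phase, 9.4 kcal/mol, is smaller than that of partner A, 18.5 kcal/mol. Once distorted, the partners meet with an electronic interaction energy of -14.0 kcal/mol between the two distorted partners at the transition state at B3LYP-D3(BJ)/def2-SVP in the gas phase. The 18.5 kcal/mol of electronic energy to distort partner A, the 9.4 kcal/mol of electronic energy to distort partner B and the electronic interaction energy of -14.0 kcal/mol between them add up to the barrier of 13.9 kcal/mol in electronic energy above the separated molecules at B3LYP-D3(BJ)/def2-SVP in the gas phase.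

What remains is the climb in free energy, and here the calculation arrives at a barrier that comes to 30.4 kcal/mol above the separated molecules, in free energy (harmonic, 1 M) at ωB97M-V/def2-TZVP//B3LYP-D3(BJ)/def2-SVP in the gas phase. The blind forecast of 28.0 kcal/mol for the barrier in free energy (harmonic, 1 M) above the separated molecules at ωB97M-V/def2-TZVP//B3LYP-D3(BJ)/def2-SVP in the gas phase came out 2.4 kcal/mol too low.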